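`CC(=O)[C:1]#[N+:6][O-:7].CC(C)O[CH:4]=[CH2:8]`

An acetyl group sits on C1 of the nitrile oxide and an isopropoxy group, through its oxygen, on C4 of the alkene, in `CC(=O)[C:1]#[N+:6][O-:7].CC(C)O[CH:4]=[CH2:8]>>CC(=O)[C:1]1=[N:6][O:7][C@@H:4](OC(C)C)[CH2:8]1`. As drawn, from left to right, this step is a 1,3-dipolar cycloaddition of a nitrile oxide to an alkene. The nitrile oxide unit is made up of C1, N6 and O7, with a triple bond C1-N6, a positive formal charge on N6 and a negative one on O7. The alkene has its double bond between C4, which also bears one hydrogen, and C8, a methylene end with two hydrogens. The right side holds a single neutral molecule with a ring of five atoms: C1, N6, O7, C4 and C8. Two bonds are new there: C1-C8 forms, and O7-C4 forms. C8-C4 drops to a single bond. C1-N6 is drawn double in the ring, and N6-O7 is drawn single on both sides, with the formal charges gone. C4 now carries two oxygens, O7 and the isopropoxy oxygen, beside C8 and its hydrogen, and it is drawn as a stereocentre of one defined configuration. C8 is a ring methylene between C4 and C1. Each reaction energy is taken between the separate, relaxed molecules of the two sides; both levels are run on one set of geometries, from B3LYP-D3(BJ)/def2-SVP; all energies are electronic energies in the gas phase. From B3LYP/def2-SVP to B3LYP-D3(BJ)/def2-SVP this step's reaction energy goes from -46.4 kcal/mol to -51.5 kcal/mol: the reaction energy shifts by -5.1 kcal/mol. Within the class, over 1,539 counted steps, the median shift is -7.3 kcal/mol and eight of ten fall between -8.8 kcal/mol and -5.9 kcal/mol; among those counted, this step lies over that span. For a further step in this class, the reaction energy at B3LYP-D3(BJ)/def2-SVP is estimated as the one at B3LYP/def2-SVP less 7.3 kcal/mol, usually to within 1.5 kcal/mol, as far as that span reaches from the median; it is the shift's spread that the margin measures: how near either level comes to the true value is another matter. This step by the rule: -46.4 kcal/mol less 7.3 kcal/mol comes to -53.7 kcal/mol, where B3LYP-D3(BJ)/def2-SVP gives -51.5 kcal/mol; the difference, 2.2 kcal/mol, is outside the margin.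

How often such an estimate holds was counted on some computed cases of the class; for further cases it may hold less often.

For steps of this kind the more reliable ωB97M-V/def2-TZVP puts the reaction energy about 7 kcal/mol lower than B3LYP-D3(BJ)/def2-SVP does, which would make it about -58 kcal/mol for this step.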